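The bonds that have to be made, and those that give up a double bond, stand in the reaction as drawn, `CC(C)(C)[CH:5]=[C:4]=O.O=[C:6]=[CH:2]Cl>>CC(C)(C)[C@H:5]1[C:4](=O)[C@H:2](Cl)[C:6]1=O`: C5-C6 forms, C4-C2 forms, C5-C4 drops to a single bond, and C2-C6 drops to a single bond.

As drawn, from left to right, this step is a [2+2] cycloaddition of two ketenes to a cyclobutane-1,3-dione.

One molecule, `CC(C)(C)[CH:5]=[C:4]=O`, is tert-butylketene. Its chain of cumulated double bonds runs from C5 through C4 to an oxygen atom. C5 carries one hydrogen atom and the tert-butyl group, while C4, the middle atom of the chain, has C5 and its oxygen as its two neighbours. The other molecule, `O=[C:6]=[CH:2]Cl`, is chloroketene, and its chain runs in the same way from C2 through C6 to an oxygen atom. C2 carries one hydrogen atom and the chlorine atom, and C6, the middle atom of this chain, has C2 and its oxygen as its two neighbours. The two molecules are joined head to tail: the middle carbon of each chain bonds to the substituted end carbon of the other, C6 to C5 and C4 to C2. The carbon-oxygen double bonds at C4 and C6 are drawn on both sides of the arrow. New in the product is a four-membered ring of carbon atoms, in the order C5, C4, C2, C6, with the two carbonyl carbons C4 and C6 opposite each other. C5 now bears the tert-butyl group and one hydrogen atom between two carbonyl carbons, C2 bears the chlorine atom and one hydrogen atom between the same two, and both are drawn with a defined configuration.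

In this class two molecules meet at the saddle point; level, geometries and harmonic frequencies: B3LYP-D3(BJ)/def2-SVP, gas phase; both barriers count from the separated molecules. The energy that vibrations keep at absolute zero, the zero-point energy, differs between starting point and saddle point: that difference is added. 6.1 kcal/mol in electronic energy, 7.7 kcal/mol with zero-point energy: a correction of +1.6 kcal/mol. 99 reactions of the class are counted: their median correction is +1.2 kcal/mol, and four of five run from +0.7 kcal/mol to +1.7 kcal/mol. What to try on a further reaction of the class: add 1.2 kcal/mol, allow a margin of 0.5 kcal/mol; at least four cases in five stayed inside that. This reaction's own sum, 7.3 kcal/mol, misses the computed 7.7 kcal/mol by 0.4 kcal/mol: inside the margin.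

How often such an estimate holds was counted on some computed cases of the class; for further cases it may hold less often.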